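Bonds to track in `COC(=O)Oc1ccccc1-[c:4]1[n:3][n:2][n:1](C)[n:8]1>>COC(=O)Oc1ccccc1[C:4]#[N+:8][N-:1]C.[N:3]#[N:2]`: C4-N3 and N1-N2 break, while C4-N8 and N2-N3 become triple bonds.

As drawn, from left to right, this step is a loss of dinitrogen from a 2,5-disubstituted tetrazole to a nitrile imine.

The reactant has two rings joined by one carbon-carbon bond. The tetrazole is a five-membered ring of one carbon and four nitrogens, and going round it the atoms run C4, N3, N2, N1, N8 and back to C4. C4 is the only ring carbon and carries the benzene ring. N1 carries a methyl group; the other three ring nitrogens, N2, N3 and N8, carry no substituent. No atom of the reactant has a formal charge as drawn.

On the benzene ring, the carbon next to the one bonded to C4 carries an oxygen. That oxygen belongs to a carbonate: a carbonyl carbon with a further oxygen that ends in a methyl group. This arm has no labelled atom, and none of its bonds is among those that change.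

In the ring, N2 and N3 are neighbours, and C4-N3 and N1-N2 are the two ring bonds that flank this pair. Cutting both takes N2 and N3 out as one unit, a separate molecule of dinitrogen, and the tetrazole ring is gone. What remains of it is the open chain of C4, N8 and N1. In this organic product C4 bears the aryl group and N8, N8 carries a formal positive charge, and N1, with its methyl group, carries a formal negative charge.

Both barriers count from the reactant at its lowest located minimum, at B3LYP-D3(BJ)/def2-SVP in the gas phase, with geometries and harmonic frequencies of that level; in this class one molecule passes through the saddle point. Vibrations keep half a quantum each even at absolute zero: the zero-point energy; its change on the way to the saddle point goes into the barrier. The barrier goes from 43.0 kcal/mol in electronic energy to 39.2 kcal/mol with zero-point energy: by -3.8 kcal/mol. In the 197 reactions counted for this class the median correction is -3.7 kcal/mol, four in five from -3.9 kcal/mol to -3.6 kcal/mol. For a further reaction of the class: its electronic barrier less 3.7 kcal/mol, margin 0.2 kcal/mol: enough in at least four of five counted reactions. For this reaction the median correction gives 39.3 kcal/mol, the computed barrier 39.2 kcal/mol: a gap of 0.1 kcal/mol, inside the margin.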